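The two reactants are `N[C:5](=O)[O:1]O` and `C[C:9](C)=[CH2:4]`, and the single product is `C[C:9](C)([C:5](N)=O)[CH2:4][O:1]O`. In the first reactant, C5 is a carbonyl carbon that carries an amino group and the peroxide oxygen O1, which in turn bears a hydroxyl group. In the second, C9 carries two methyl groups and is doubly bonded to the unsubstituted methylene carbon C4. Setting reactants and product side by side, C9-C5 forms, C4-O1 forms, and C5-O1 breaks. The bond C9-C4 drops to a single bond. The four reacting atoms make up a ring of four atoms at the transition state.

From the structures alone, the forecaster reasoned that a four-centre addition of a single bond to a double bond should be costly. The forecaster argued that attack of O1 on C4 would place cationic character on C9, which the two methyl groups were expected to stabilise. It reasoned that the carbamoyl fragment could leave oxygen readily and would only then swing over to C9. The forecaster therefore pictured C5-O1 as substantially stretched at the saddle point, while C9-C5 was expected to be long and only beginning to form. The breaking bond should thus be further along than the new carbon-carbon bond.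

The RGD1 data set reports no path followed from this saddle point at a DFT level; it assigned the saddle point to this reaction with a trained classifier. The saddle point and the energies are the set's: electronic energies at B3LYP-D3/TZVP in the gas phase, each side as the set optimised it, each molecule on its own. Ours, at B3LYP-D3(BJ)/def2-SVP on the set's geometries, are the bond orders (Wiberg, IAO basis) and the IAO charges.

The optimised saddle point shows lengths of 2.04 Å for C9-C5 and 1.86 Å for C4-O1 and 1.67 Å for C5-O1 at the transition state. For the new carbon-carbon contact, the forecast of 2.20 Å for C9-C5 is 0.16 Å longer than the calculated value. The forecast of 1.90 Å for C5-O1 is 0.23 Å longer than the calculated value. How far has each bond come in terms of bond order? The Wiberg analysis indicates that C9-C5 has made 43% of its change in bond order, and C5-O1 has made 45% of its change in bond order. For the carbon-oxygen bond that forms, C4-O1 has made 47% of its change in bond order. The former double bond retains a C9-C4 bond order of 1.30. Regarding the relative progress of the two bonds to C5: the blind forecast that C5-O1 would be further along than C9-C5 at the transition state does not hold: at the transition state, C5-O1 and C9-C5 are about equally far along. The same analysis yields a synchronicity of 0.98 at the transition state, and the saddle point is central.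

What remains is the energy. The calculation gives a barrier of 54.5 kcal/mol above the separate reactants. On this height, the blind forecast of 45.0 kcal/mol for the barrier lies 9.5 kcal/mol under the calculated value. Comparing the two sides, the data set has a reaction energy of -10.3 kcal/mol. The back reaction faces a reverse barrier above the product that comes to 64.8 kcal/mol.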